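We begin at the board with what sits around the reacting atoms in `O=[C:2]1[O:5][C@H:10]2[CH:9]=[CH:3][C@:1]1(F)[CH:6]=[C:11]2c1cccs1`. C1 bears the fluorine and is joined to the carbonyl carbon C2. C2 also carries the ring oxygen O5, and O5 leads on to C10. C10 bears one hydrogen and stands next to C11, and C11 carries the thiophene ring. We write the whole step out: `O=[C:2]1[O:5][C@H:10]2[CH:9]=[CH:3][C@:1]1(F)[CH:6]=[C:11]2c1cccs1>>O=[C:2]=[O:5].F[c:1]1[cH:3][cH:9][cH:10][c:11](-c2cccs2)[cH:6]1`. Two bonds break, C1-C2 and C10-O5, and C2 and O5 leave as carbon dioxide. The six carbons C1, C3, C9, C10, C11 and C6 stay in one ring, and we see it as the benzene ring on the right of the arrow.

As drawn, from left to right, this step is a retro-Diels-Alder loss of carbon dioxide from the bicyclic adduct of a 2-pyrone and an alkyne.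

The forecaster reasoned that trading the bicyclic lactone for carbon dioxide and a benzene ring should release a great deal of energy, so the transition state should sit early. The forecaster argued that stretching C10-O5 would put positive character on C10 and spread it over the carbon ring into the thiophene, but was mistaken about the thiophene: that charge can spread to C3 and C6, not to C11 or the ring it carries. It reasoned that stretching C1-C2 would leave carbanion-like character on C1, which the fluorine should destabilize. So the forecaster expected C10-O5 to change before C1-C2. The forecaster expected a single transition state with no intermediate, a path in one stage. It thought the thiophene ring and the fluorine on C1 should lower the barrier somewhat, and it guessed a figure for that barrier.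

Now we walk the path as the calculation has it. The level is B3LYP-D3(BJ)/def2-SVP in the gas phase and the energies are given in electronic energy, unless something else is named; a barrier is counted from the minimum at the reactant end of the path. The bond orders are of Wiberg's kind, in the IAO basis.

Where on the path does the transition state lie? The transition state lies at 35% of the stretch of the path in which the bonds change. We watch C1-C2 and C10-O5 at that point: at 35% of the stretch of the path in which the bonds change the electronic energy at B3LYP-D3(BJ)/def2-SVP in the gas phase is 14.9 kcal/mol above the minimum at the reactant end of the path, with C1-C2 at 1.78 Å (bond order 0.59), C10-O5 at 1.89 Å (0.48). At the transition state, C10-O5 is further along than C1-C2.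

Do the two bonds change together or one after the other? C10-O5 is half changed at 37% of the stretch of the path in which the bonds change, and C1-C2 is half changed at 47% of that stretch. The blind forecast that C10-O5 would change before C1-C2 along the path has the numbers leaning for it: they put C10-O5 ahead, though not by enough on every measure for a firm call. Turning to where that saddle point stands, the blind forecast that the transition state would be early holds: judged by how far the bond changes have come at the transition state, 39% on average (under 40% early, over 60% late), the transition state is early; the per cent of the stretch says where it lies on the way, which is another measure. The blind forecast that the path would run in one stage holds: the path runs in one stage.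

How high is the climb to that saddle point? The calculation has a barrier in electronic energy above the minimum at the reactant end of the path at ωB97M-V/def2-TZVP//B3LYP-D3(BJ)/def2-SVP in the gas phase that comes to 19.6 kcal/mol. Beside it stands a barrier in electronic energy above the minimum at the reactant end of the path at B3LYP-D3(BJ)/def2-SVP in the gas phase that comes to 14.9 kcal/mol. The blind forecast of 26.0 kcal/mol for the barrier in electronic energy above the minimum at the reactant end of the path at B3LYP-D3(BJ)/def2-SVP in the gas phase came out 11.1 kcal/mol too high.

We look once more at C1-C2 and C10-O5: at 96% of the stretch of the path in which the bonds change the electronic energy at B3LYP-D3(BJ)/def2-SVP in the gas phase is 24.4 kcal/mol below the minimum at the reactant end of the path, with C1-C2 at 2.36 Å (bond order 0.07), C10-O5 at 2.31 Å (0.03). At 96% of that stretch the path is not yet at its end: the energy there lies 31.2 kcal/mol above the minimum at the product end of the path. The step has a reaction energy in electronic energy between the minima at the two ends of the path at B3LYP-D3(BJ)/def2-SVP in the gas phase that comes to -55.6 kcal/mol.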